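`CC[SiH2:6][CH2:5]/[CH:7]=[CH:4]/C>>CC[SiH2:6][C@H:4](C)[CH:7]=[CH2:5]`

`C/[CH:4]=[CH:7]/[CH2:5][SiH2:6]c1ccc([N+](=O)[O-])cc1>>C[C@H:4]([CH:7]=[CH2:5])[SiH2:6]c1ccc([N+](=O)[O-])cc1`

The two reactions drawn here belong to one class: read from left to right, each is a 1,3-silyl shift of an allylsilane.

Both reactions share one reacting skeleton: a silicon atom, Si6, bears two hydrogens and is bonded to the methylene carbon C5 of a four-carbon chain, in which C5 is joined to C7, C7 is double-bonded to C4, and C4 carries a methyl group. In the ethyl member and the 4-nitrophenyl member alike, the Si6-C4 bond forms and the Si6-C5 bond breaks. In the same step, C7-C4 drops to a single bond and C5-C7 rises to a double bond. The one group that differs is the remaining carbon substituent on Si6. In the ethyl member it is an ethyl group, bonded through its methylene carbon; in the 4-nitrophenyl member it is a benzene ring, bonded through one ring carbon, with a nitro group on the ring carbon opposite. Either way the group sits directly on Si6, the atom at which one bond forms and one breaks, and none of its own bonds is among those that form or break. Each product is a silane in which Si6 is bonded to C4, which also bears the methyl group, one hydrogen and C7; C7 and C5 make a terminal vinyl unit, and C4 is drawn with one configuration.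

Every barrier below is an electronic energy in the gas phase; a gap is called only where it is larger than 1.0 kcal/mol; either member's barrier starts from the reactant at its lowest located minimum; both levels use one set of geometries, optimised at B3LYP-D3(BJ)/def2-SVP.

The ethyl member's barrier stands at 52.4 kcal/mol and the 4-nitrophenyl member's at 48.8 kcal/mol at B3LYP-D3(BJ)/def2-SVP; the gap is 3.6 kcal/mol, and the lower barrier is the 4-nitrophenyl member's.

At B3LYP-D3(BJ)/def2-TZVP the barrier is 51.0 kcal/mol for the ethyl member and 47.5 kcal/mol for the 4-nitrophenyl member: the 4-nitrophenyl member has the lower barrier, by 3.5 kcal/mol.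

Going from B3LYP-D3(BJ)/def2-SVP to B3LYP-D3(BJ)/def2-TZVP, the barrier of the ethyl member moves by -1.4 kcal/mol, that of the 4-nitrophenyl member by -1.3 kcal/mol; the 4-nitrophenyl member's barrier less the ethyl member's makes a gap of -3.6 kcal/mol before the change and of -3.5 kcal/mol after, a move of 0.1 kcal/mol.

With 245 pairs of 186 reactions of this class counted, the same change of level moves a barrier by 1.3 kcal/mol in the median and a pair's gap by 0.1 kcal/mol, sizes without sign; eight of ten gaps move by 0.4 kcal/mol or less; where the gap is called at B3LYP-D3(BJ)/def2-SVP, in 158 pairs, the order holds at B3LYP-D3(BJ)/def2-TZVP in 149, turns in none and is too close to call in 9; this pair is one of those counted.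

Where a further pair of the class comes in, the gap at B3LYP-D3(BJ)/def2-SVP carries over to B3LYP-D3(BJ)/def2-TZVP as it is, within 0.4 kcal/mol in eight cases of ten; the barriers themselves move at least twice as far: 1.3 kcal/mol in the median against 0.1 kcal/mol; these numbers leave aside how near either level comes to the truth.

With 0.1 kcal/mol, the move of this pair's gap lies within the allowance of 0.4 kcal/mol; and the order stands: the lower barrier is the 4-nitrophenyl member's at B3LYP-D3(BJ)/def2-SVP and at B3LYP-D3(BJ)/def2-TZVP.

How often such an estimate holds was counted on some computed cases of the class; for further cases it may hold less often.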